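Start with the groups at the reacting atoms in `C[N+:7](C)([CH2:3][CH3:6])[CH-:5]C1CC1>>[CH2:6]=[CH2:3].C[N:7](C)[CH2:5]C1CC1`. What sits on N7? You see two methyl groups, C5 and an ethyl group joined through C3, whose methyl carbon C6 carries H6, and N7 bears a positive formal charge. And on C5? You find a cyclopropyl group, one hydrogen and a negative formal charge. The step drawn here, read from left to right, is an alpha',beta elimination of a free ammonium ylide over five centres, the ylide carbon taking the beta hydrogen, giving an alkene and a tertiary amine. Which molecules stand on the right? The alkene is ethene, `[CH2:6]=[CH2:3]`, built from C3 and C6. The amine, `C[N:7](C)[CH2:5]C1CC1`, has a neutral N7 carrying its two methyl groups and C5, which is a methylene carbon bearing the cyclopropyl group. What is new on the product side? You find the H6-C5 bond, formed as H6 passes from C6 to C5. And what is gone? H6-C6 breaks, and C3-N7 breaks, parting the ethyl carbons from N7. C6-C3 rises to a double bond. By reaction energy is meant the difference between the separate, relaxed molecules of the two sides; all energies are electronic energies in the gas phase; both levels are run on one set of geometries, from B3LYP-D3(BJ)/def2-SVP. The reaction energy of this step is -44.8 kcal/mol at B3LYP/def2-SVP, -37.1 kcal/mol at B3LYP-D3(BJ)/def2-SVP, a shift of +7.7 kcal/mol. Over 34 counted steps of this class, the same change of level shifts the reaction energy by +7.7 kcal/mol in the median, by +6.8 kcal/mol to +7.9 kcal/mol in eight of ten; among those counted, this step lies inside that span. For a further step of this class, the class's rule gives its reaction energy at B3LYP-D3(BJ)/def2-SVP as the one at B3LYP/def2-SVP plus 7.7 kcal/mol, with a margin of 0.9 kcal/mol, as far as that span reaches from the median; that margin is on the change of level alone. On this step -44.8 kcal/mol plus 7.7 kcal/mol gives -37.1 kcal/mol, which is the value computed at B3LYP-D3(BJ)/def2-SVP to the tenth.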